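Which bonds have to be made and broken in `O=[C:3]1[CH2:2]/[C:6](=C\c2ccoc2)[O:9]1>>O=[C:3]=[O:9].C(c1ccoc1)=[C:6]=[CH2:2]`, and which molecules stand on each side of this step?

As drawn, from left to right, this step is a loss of carbon dioxide from a 4-alkylidene beta-lactone to an allene.

Two bonds have to break, C2-C3 and O9-C6, and these are the two ring bonds that lie opposite each other. No atom pair that is unbonded on the left is bonded on the right. The new bonding lies between atoms that are already joined: C2-C6 rises to a double bond, and C3-O9 rises to a double bond.

The left side holds one molecule, `O=[C:3]1[CH2:2]/[C:6](=C\c2ccoc2)[O:9]1`, whose four-membered ring consists of three carbons and one oxygen. At the reacting atoms, C2 bears two hydrogens and C3 bears the carbonyl oxygen. C6 bears an exocyclic double bond to a carbon that carries a furan ring.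

The right side holds two separate molecules. The first, `O=[C:3]=[O:9]`, is carbon dioxide, with C3 as its central carbon and O9 as one of its two oxygens. The second, `[CH2:2]=[C:6]=Cc1ccoc1`, is the allene, with C6 as its central carbon, doubly bonded on one side to C2 and on the other to the carbon that carries the furan ring.

The geometries, the harmonic frequencies and the energies all come from one level, B3LYP-D3(BJ)/def2-SVP in the gas phase; the two reaction energies told here are taken between the separate, relaxed molecules of the two sides, as the product side's energy less the reactant side's; the class is one in which one molecule becomes two; each species counts as an ideal gas at 1 atm, 298.15 K. The correction of this step is -14.1 kcal/mol: its reaction energy is 1.1 kcal/mol in electronic energy and -13.0 kcal/mol in free energy. -11.9 kcal/mol is the entropy term by itself: splitting one molecule into two trades vibration for translation and rotation; the rest of the correction, -2.2 kcal/mol, is zero-point energy and thermal enthalpy. Over 8,144 computed steps of every class in which one molecule becomes two (up to 24 non-hydrogen atoms), around a median of -15.1 kcal/mol, four in five of the corrections lie from -17.1 kcal/mol to -13.3 kcal/mol; a step of an unknown class can go by this: take 15.1 kcal/mol off its electronic reaction energy, give or take 2.0 kcal/mol. The margin is too narrow for some kinds of splitting, though, which take off about 18 kcal/mol. Among 60 counted steps of this class the median correction is -14.1 kcal/mol; -14.3 kcal/mol to -13.6 kcal/mol holds four in five; this step's own correction lies inside that range. For a further step of the class: take 14.1 kcal/mol off its electronic reaction energy to obtain the one in free energy; margin 0.5 kcal/mol (how far that range reaches from its median); it is the correction's spread that the margin measures: how accurate the reaction energy is at this level is another matter. Here the rule by the count of molecules yields -14.0 kcal/mol and the calculation -13.0 kcal/mol: a gap of 1.0 kcal/mol, inside that rule's margin of 2.0 kcal/mol. The class's rule on this step: 1.1 kcal/mol less 14.1 kcal/mol gives -13.0 kcal/mol, which is the computed value to the tenth; on this step the class's rule is the closer of the two.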